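The question is what this step does to its atoms and where it stands in its class. In `FC(F)(F)[C:1]#[N+:3][S-:7]` a trifluoromethyl group sits on C1, and the chain runs on through N3, which bears the formal positive charge, to S7, which bears the formal negative charge. In `CN(C)[C:8]#[N:5]` a dimethylamino group sits on C8, and N5 is the terminal atom of the triple bond. The whole step, with the product on the right, is `FC(F)(F)[C:1]#[N+:3][S-:7].CN(C)[C:8]#[N:5]>>CN(C)[c:8]1[s:7][n:3][c:1](C(F)(F)F)[n:5]1`. The step drawn here, read from left to right, is a 1,3-dipolar cycloaddition of a nitrile sulfide to a nitrile.

Two bonds form, C1-N5 and S7-C8, and they join the two reactants into a five-membered ring of S7, N3, C1, N5 and C8. The product `CN(C)[c:8]1[n:5][c:1](C(F)(F)F)[n:3][s:7]1` is a thiadiazole. Gone are the two triple bonds: C1-N3 and N5-C8, each triple on the left, are double in a Kekulé drawing of the product. S7, terminal on the left, has N3 and C8 as ring neighbours on the right; N5, terminal on the left, has C1 and C8. The formal charges on N3 and S7 have no counterpart in the product, which is drawn neutral at every atom.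

All energies are electronic energies in the gas phase; both levels are run on one set of geometries, from B3LYP-D3(BJ)/def2-SVP; each reaction energy is taken between the separate, relaxed molecules of the two sides. This step's reaction energy is -71.7 kcal/mol at M06-2X/def2-TZVP and -76.4 kcal/mol at ωB97M-V/def2-TZVP: the reaction energy shifts by -4.7 kcal/mol. Within the class, over 61 counted steps, the shift has its median at -5.0 kcal/mol; -5.6 kcal/mol to -4.2 kcal/mol holds eight of ten; this step is among those counted and lies inside that span. As to a further step of the class, its reaction energy at M06-2X/def2-TZVP less 5.0 kcal/mol stands for the one at ωB97M-V/def2-TZVP, give or take 0.8 kcal/mol (how far that span reaches from its median); the margin is on the shift between the two levels alone, not on how accurate either level is. Worked on this step, -71.7 kcal/mol less 5.0 kcal/mol makes -76.7 kcal/mol; the value computed at ωB97M-V/def2-TZVP is -76.4 kcal/mol; the difference, 0.3 kcal/mol, is inside the margin.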